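Which bonds have to be made and which change in `C[CH:9]=[C:4]=O.O=[C:5]=[CH:7]Cl>>C[C@H:9]1[C:4](=O)[C@H:7](Cl)[C:5]1=O`, and what barrier does this step have?

As drawn, from left to right, this step is a [2+2] cycloaddition of two ketenes to a cyclobutane-1,3-dione.

Two new carbon-carbon bonds have to be made: C9-C5 forms and C4-C7 forms. Two existing bonds change: C9-C4 drops to a single bond and C7-C5 drops to a single bond. As drawn, nothing is broken outright, and every atom of both reactants reappears in the product.

Now take the partners one at a time. The first, `C[CH:9]=[C:4]=O`, is methylketene: C9 carries a methyl group and one hydrogen and is double-bonded to C4, and C4 is double-bonded to oxygen. The second, `O=[C:5]=[CH:7]Cl`, is chloroketene: C7 carries a chlorine atom and one hydrogen and is double-bonded to C5, and C5 is double-bonded to oxygen.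

Next, read how the labels pair up. Each new bond joins the substituted carbon of one ketene to the carbonyl carbon of the other. C9, with its methyl group, bonds to C5, the carbonyl carbon of chloroketene. C7, with its chlorine atom, bonds to C4, the carbonyl carbon of methylketene.

The product is a four-membered carbon ring. Carbonyl carbons and substituted carbons alternate around it. C4 and C5 each bear an oxygen and two ring bonds, C9 bears the methyl group and a hydrogen, and C7 bears the chlorine atom and a hydrogen. C9 and C7 are both drawn as stereocentres.

Both barriers are electronic energies in the gas phase, counted from the separated molecules, on geometries from B3LYP-D3(BJ)/def2-SVP. This step's barrier is 7.8 kcal/mol at B3LYP-D3(BJ)/def2-SVP and 9.4 kcal/mol at B3LYP-D3(BJ)/def2-TZVP: it moves by +1.6 kcal/mol. The class's own record, 99 steps computed alike: a median move of +3.0 kcal/mol, eight of ten from +1.7 kcal/mol to +4.0 kcal/mol: this step lies under the lower end of that span. What to allow for on a next step of this class computed alike: 1.3 kcal/mol around the barrier at B3LYP-D3(BJ)/def2-SVP with the class's median added, as in eight of ten or more of these steps. For this step the sum did not come within the allowance: 10.8 kcal/mol, 1.4 kcal/mol from its barrier at B3LYP-D3(BJ)/def2-TZVP.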